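Reading the groups at the reacting atoms straight off the drawing: `C/[N:9]=[N+:2](\C)[N-:6]C(=O)C(F)(F)F.C[C:3]([N+](=O)[O-])=[CH2:8]>>C[N:9]1[N:2](C)[N:6](C(=O)C(F)(F)F)[C@@:3](C)([N+](=O)[O-])[CH2:8]1`. The step drawn here, read from left to right, is a 1,3-dipolar cycloaddition of an azimine to an alkene. The azimine is an open chain of three nitrogens, N9, N2 and N6. N9 stands at one end of the chain and carries a methyl group; it is double-bonded to N2, the middle nitrogen, which carries a second methyl group and the formal positive charge. N6, at the other end, holds the formal negative charge and bears the trifluoroacetyl group through its carbonyl carbon. On the alkene, C3 carries a methyl group and the nitro group, and C8 is a bare methylene end. Note the pairing: N9, with its methyl group, bonds to the methylene end, and N6, with its trifluoroacetyl group, bonds to C3, the carbon holding methyl and nitro. Two bonds form, N9-C8 and N6-C3. N9-N2 drops to a single bond, and C3-C8 drops to a single bond. In the product the formal charges on N2 and N6 are gone, and N9, N2, N6, C3 and C8 make up a ring of five atoms as drawn. C3 is a stereocentre in the product, with methyl, nitro, N6 and C8 as its four substituents, and the drawing gives it one defined configuration. Each barrier stands above the separated molecules; barriers are told in electronic energy, at B3LYP-D3(BJ)/def2-SVP; a solvent model enters by single points alone, on the geometries optimised in the gas phase. The transition state computed for this step is the exo one. This step has a barrier of 7.0 kcal/mol in the gas phase and one of 7.1 kcal/mol in a conductor-like polarizable continuum model of acetonitrile; the shift with the change of medium is +0.1 kcal/mol. Looking at all 203 counted steps of this class, the shift of the barrier has +4.1 kcal/mol as its median and +1.7 kcal/mol to +6.3 kcal/mol as the span of eight in ten; this step is one of the counted; it lies below that span. Turning to a further step of this class, the estimate of the barrier in the conductor-like model of acetonitrile is the value in the gas phase plus 4.1 kcal/mol, in most cases within 2.4 kcal/mol, the farthest that the span runs from its median; such a margin leaves the continuum model's own error aside; the margin of this class is larger than half of its median shift (2.4 kcal/mol against 4.1 kcal/mol): in eight of ten counted steps the barrier shifts the same way, by +1.7 kcal/mol at one end and +6.3 kcal/mol at the other. For the step at hand, 7.0 kcal/mol plus 4.1 kcal/mol gives 11.1 kcal/mol, beside 7.1 kcal/mol computed in the conductor-like model of acetonitrile, so that 4.0 kcal/mol lies between the two, outside the margin; the barrier in the gas phase, left as it is, lies 0.1 kcal/mol from the value computed in the conductor-like model of acetonitrile: nearer than the rule's estimate.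

How often such an estimate holds was counted on some computed cases of the class; for further cases it may hold less often.

B3LYP-D3(BJ)/def2-SVP puts this step's gas-phase barrier too low: on the same geometries ωB97M-V/def2-TZVP gives 14.7 kcal/mol.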